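`C=C[C:1]#[N+:4][O-:3].O=C1C=C(Br)C(=O)[CH:2]=[CH:7]1`

The ring to keep in view is the one the reacting atoms make at the saddle point, five atoms, C1, N4, O3, C2 and C7, and the step as drawn is `C=C[C:1]#[N+:4][O-:3].O=C1C=C(Br)C(=O)[CH:2]=[CH:7]1>>C=C[C:1]1=[N:4][O:3][C@@H:2]2C(=O)C(Br)=CC(=O)[C@H:7]12`. Left of the arrow stand two partners. One is the nitrile oxide `C=C[C:1]#[N+:4][O-:3]`: a vinyl group on C1, a triple bond from C1 to N4, a single bond from N4 to O3, with the plus on N4 and the minus on O3. The other is the bromoquinone `O=C1[CH:7]=[CH:2]C(=O)C(Br)=C1`: a six-membered ring with two carbonyl groups and two ring double bonds. One of those double bonds carries the bromine. The other is C7-C2, with one hydrogen on each of its carbons, and that is the one that reacts; the brominated double bond is still there on the right of the arrow.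

Now read the ends. C1 and O3 are the two ends of the chain C1-N4-O3, and C2 and C7 are the two ends of the quinone's double bond. Join end to end and a ring closes. Two bonds form, C1-C7 and O3-C2. C1-N4 drops to a double bond and C7-C2 drops to a single bond. Mind the orientation: O3 goes to C2, the carbon beside the carbonyl group whose other neighbour bears the bromine, and C1 goes to C7, beside the other carbonyl group. The vinyl group stays on C1 with its double bond intact. The product `C=C[C:1]1=[N:4][O:3][C@@H:2]2C(=O)C(Br)=CC(=O)[C@H:7]12` carries neither the plus nor the minus, and it has a five-membered ring fused to the six-membered ring through C7-C2. C2 and C7 are now stereocentres, each bonded to four different groups, one of them a hydrogen.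

Energies are electronic, at B3LYP-D3(BJ)/def2-SVP; the barrier is counted from the complex of the two partners; each number in a solvent rests on single points at the gas-phase geometries and is set against the gas phase; 0.5 kcal/mol or less counts as about the same. For this closure the calculation gives a barrier of 13.8 kcal/mol in the gas phase. Acetonitrile raises the barrier by 0.1 kcal/mol in the conductor-like model and raises it by 0.3 kcal/mol in SMD: both count as about the same as in the gas phase. Toluene leaves the barrier unchanged to the tenth of a kcal/mol in the conductor-like model and raises it by 0.6 kcal/mol in SMD: the first counts as about the same as in the gas phase. Acetonitrile and toluene leave the barrier about where the other does, 0.1 kcal/mol apart, both in the conductor-like model. By charge is meant the IAO charge. As drawn, C1 is the nitrile oxide carbon bearing the vinyl group, N4 its nitrogen, O3 its oxygen, and C2 and C7 are the two hydrogen-bearing carbons of the quinone's reacting double bond; at these atoms C1-C7 and O3-C2 form, C1-N4 drops to a double bond and C7-C2 drops to a single bond. At the transition state the labelled atoms bear about as much charge, signs aside, as at the reactant end of the path. Of every 100 steps computed alike whose labelled atoms bear about as much charge, signs aside, at the transition state, acetonitrile in the conductor-like model lowers the barrier in 47, leaves it about the same in 35 and raises it in 18: this step is one of the 35 with about the same barrier; in SMD acetonitrile leaves this step's barrier about the same.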